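We put the step on the board as drawn, `O=C1C[C@H:7]2[O:2][C@@H:4]12>>O=C1C[C-:7]=[O+:2][CH2:4]1`, and we read off what sits on the reacting atoms. The left-hand structure holds a three-membered ring and a four-membered ring that share one edge. O2 bridges C7 and C4, and the bond C7-C4 is that shared edge. The other two corners of the second ring are a ketone carbon and a methylene. C4 is bonded directly to the ketone carbon and carries one hydrogen. C7 is bonded to the methylene and carries H7.

The right-hand structure holds one ring, and it has five members. It runs from the ketone carbon through the methylene to C7, then O2, then C4. C7 now has no hydrogen and carries a formal negative charge, O2 carries a formal positive charge, and the two are drawn with a double bond between them. C4 has become a second methylene, with the former H7 on it. The ketone carbon and the first methylene keep their places on both sides. Four bonds are involved: C7-C4 breaks, C7-H7 breaks, C4-H7 forms, and C7-O2 rises to a double bond. H7 has to travel from C7 to C4.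

What should we look for along the way? The forecaster reasoned that breaking C7-C4 alone would open the bicycle with C7 still holding H7. It thought that only then would H7 have a short path across to C4. The forecaster concluded that C7-C4 should change before C7-H7. It expected a path in two stages through a single transition state, with the hydrogen shift coming behind the saddle point. The forecaster judged that the saddle point should lie midway along the path. It argued that the ketone should help carry the charge and that opening the fused rings should help too. It expected both to ease the barrier.

Now we turn to the calculation. The level is B3LYP-D3(BJ)/def2-SVP in the gas phase and the energies are given in electronic energy, unless something else is named; a barrier is counted from the minimum at the reactant end of the path. Bond orders are Wiberg bond orders in the IAO basis.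

Where do H7 and the shared edge stand part way up the climb? At 28% of the stretch of the path in which the bonds change the electronic energy at B3LYP-D3(BJ)/def2-SVP in the gas phase is 34.4 kcal/mol above the minimum at the reactant end of the path, with C4-H7 at 1.83 Å (bond order 0.04), C7-H7 at 1.12 Å (0.87), C7-C4 at 1.77 Å (0.72).

The next thing to look for is the top of the climb. The transition state comes at 62% of the stretch of the path in which the bonds change. On the place of the saddle point, the blind forecast that the transition state would be central does not hold: judged by how far the bond changes have come, the transition state is late.

How high is that top? The calculation finds a barrier in electronic energy above the minimum at the reactant end of the path at B3LYP-D3(BJ)/def2-SVP in the gas phase that comes to 61.7 kcal/mol. Next to it stands a barrier in electronic energy above the minimum at the reactant end of the path at ωB97M-V/def2-TZVP//B3LYP-D3(BJ)/def2-SVP in the gas phase that comes to 60.2 kcal/mol. The blind forecast of 38.0 kcal/mol for the barrier in electronic energy above the minimum at the reactant end of the path at B3LYP-D3(BJ)/def2-SVP in the gas phase came out 23.7 kcal/mol too low.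

Now we take the three bonds around H7 and ask how they move against one another along the stretch. C7-C4 is half changed at 55% of the stretch of the path in which the bonds change, C7-H7 is half changed at 55% of that stretch, and C4-H7 is half changed at 58% of that stretch. The blind forecast that the path would run in two stages does not hold: along the path the bonds change in one stage. As to the sequence, the forecast that C7-C4 would change before C7-H7 along the path stays open: the calculation does not settle it.

One more place on the path is worth a look, past the saddle point, with the same three bonds in view. At 76% of the stretch of the path in which the bonds change the electronic energy at B3LYP-D3(BJ)/def2-SVP in the gas phase is 58.9 kcal/mol above the minimum at the reactant end of the path, with C4-H7 at 1.16 Å (bond order 0.76), C7-H7 at 1.76 Å (0.13), C7-C4 at 1.90 Å (0.26). Energetically, at 76% of that stretch the path is not yet at its end: the energy there lies 46.8 kcal/mol above the minimum at the product end of the path. The step as a whole carries a reaction energy of 12.1 kcal/mol in electronic energy between the minima at the two ends of the path at B3LYP-D3(BJ)/def2-SVP in the gas phase.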